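For the step `C[N:2]([SiH3:3])[C:8](c1cccc([N+](=O)[O-])c1)=[O:1]>>C/[N:2]=[C:8](\c1cccc([N+](=O)[O-])c1)[O:1][SiH3:3]`, which bonds change between the labelled atoms, and what barrier does the calculation give for it? Si3-O1 has to be made and Si3-N2 has to be broken. The step drawn here, read from left to right, is a 1,3-shift of a silyl group from nitrogen to oxygen. The reactant is an amide whose nitrogen carries a silyl group. N2 bears three groups: a methyl group, the silyl group through Si3, and the carbonyl carbon C8. Si3 holds three hydrogens besides its bond to N2. C8 carries O1 as a doubly bonded carbonyl oxygen and also an aromatic six-membered ring, and that ring has a nitro group meta to C8. In the product, O1 bears the silyl group through the new Si3-O1 bond, and C8-O1 drops to a single bond. N2-C8 rises to a double bond, and N2 now has the methyl group as its one other partner. On geometries from B3LYP-D3(BJ)/def2-SVP throughout: electronic energies in the gas phase, with barriers from the reactant at its lowest located minimum. At B3LYP-D3(BJ)/def2-SVP this step's barrier is 12.4 kcal/mol, at B3LYP-D3(BJ)/def2-TZVP 11.9 kcal/mol: a move by -0.5 kcal/mol. Over 185 steps of the class, computed alike, that change has a median of -0.5 kcal/mol; its middle eight tenths run from -0.9 kcal/mol to -0.2 kcal/mol: this step lies inside that span. With the median of the class added, the barrier at B3LYP-D3(BJ)/def2-SVP met the one at B3LYP-D3(BJ)/def2-TZVP within 0.4 kcal/mol in eight of ten or more of the counted steps; the same sum and allowance serve for a next step computed alike. This step itself: 12.4 kcal/mol at B3LYP-D3(BJ)/def2-SVP against 11.9 kcal/mol at B3LYP-D3(BJ)/def2-TZVP, 0.5 kcal/mol apart; with the median added 11.9 kcal/mol, 0.0 kcal/mol apart: within the allowance. This step belongs to the 185 steps counted.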